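The question: in the step `C/[N:6]=[C:9](\C1OCCO1)[O:7][c:5]1ccccc1>>C[N:6]([C:9](C1OCCO1)=[O:7])[c:5]1ccccc1`, which bonds are new and which are gone, between which atoms, and what margin belongs on a further step of its class?

In the reactant `C/[N:6]=[C:9](/[O:7][c:5]1ccccc1)C1OCCO1`, N6 carries a methyl group and stands double-bonded to C9. Besides N6, C9 carries O7 and a dioxolane ring, to which it is joined through the ring carbon between the two ring oxygens. That ring holds five atoms, three carbons and two oxygens. O7 links C9 to C5, and C5 is a carbon of a phenyl ring, the one through which that ring is attached. The reactant is a phenyl imidate. The product `C[N:6]([C:9](=[O:7])C1OCCO1)[c:5]1ccccc1` is an amide of the dioxolane-bearing carbon: C9 is its carbonyl carbon, O7 its carbonyl oxygen and N6 its nitrogen.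

As drawn, from left to right, this step is a Chapman rearrangement.

As drawn, one bond forms and one breaks. The new bond is C5-N6, and the bond that is gone is C5-O7: C5, with its phenyl ring, passes from O7 to N6. O7-C9 rises to a double bond. C9-N6 drops to a single bond. In the reactant, O7 has two partners, C5 and C9, and in the product it has C9 alone. N6 has two partners in the reactant, the methyl carbon and C9, and three in the product, where C5 joins them.

All energies are electronic energies in the gas phase; a reaction energy is the difference between the reactant and the product, each at its lowest located minimum; both levels are run on one set of geometries, from B3LYP-D3(BJ)/def2-SVP. At M06-2X/def2-TZVP this step's reaction energy is -21.0 kcal/mol; at ωB97M-V/def2-TZVP it is -21.5 kcal/mol; the shift is -0.5 kcal/mol. For this class (151 counted steps), the median shift is -1.2 kcal/mol, with eight of ten between -1.7 kcal/mol and -0.7 kcal/mol; this step is among those counted and lies over that span. For a further step of this class, the class's rule gives that step's reaction energy at ωB97M-V/def2-TZVP as the one at M06-2X/def2-TZVP less 1.2 kcal/mol, with a margin of 0.5 kcal/mol (how far that span reaches from its median); the margin is on the shift between the two levels alone, not on how accurate either level is. For this step the rule yields -21.0 kcal/mol less 1.2 kcal/mol, that is -22.2 kcal/mol; at ωB97M-V/def2-TZVP the calculation gives -21.5 kcal/mol, 0.7 kcal/mol away, outside the margin.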